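In `N#C[C:8]1=[C:7](C#N)[C@@:3]2(c3ccc(Br)cc3)[CH:10]=[CH:4][C@@H:5]1[CH2:6][CH2:2]2>>N#C[c:8]1[c:7](C#N)[c:3](-c2ccc(Br)cc2)[cH:10][cH:4][cH:5]1.[CH2:6]=[CH2:2]` the bonds that have to be broken are C3-C2 and C5-C6, and each of them joins a ring-fusion carbon to a methylene carbon. The step drawn here, read from left to right, is a retro-Diels-Alder loss of an alkene from a bicyclooctadiene to an arene. Every other change is one of bond order between atoms already joined.

The reactant `N#C[C:8]1=[C:7](C#N)[C@@:3]2(c3ccc(Br)cc3)[CH:10]=[CH:4][C@@H:5]1[CH2:6][CH2:2]2` has a skeleton of eight carbons. C3 and C5 are its bridgeheads, and three two-carbon bridges connect them. One bridge is the doubly bonded pair C7 and C8, with C7 attached to C3 and C8 attached to C5; each of these two atoms bears a cyano group. The second bridge is the doubly bonded pair C10 and C4, with C10 attached to C3 and C4 attached to C5; each bears one hydrogen. The third bridge is the saturated pair C2 and C6, two methylene groups, with C2 attached to C3 and C6 attached to C5. Beyond its three bridges, C3 carries a para-bromophenyl group and C5 carries one hydrogen, and these two atoms are the stereocentres as drawn.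

Loss of C3-C2 and C5-C6 releases the saturated bridge as ethene, `[CH2:6]=[CH2:2]`, in which C6-C2 rises to a double bond. The remaining six skeleton carbons make up the new benzene ring of `N#C[c:8]1[cH:5][cH:4][cH:10][c:3](-c2ccc(Br)cc2)[c:7]1C#N`: C3-C7, C3-C10, C8-C5 and C5-C4 gain double-bond character, while C7-C8 and C4-C10, drawn double in the reactant, become bonds of that ring. The product is a biaryl with its two cyano groups on neighbouring ring carbons, and it has no stereocentre.

Geometries from B3LYP-D3(BJ)/def2-SVP; on them electronic energies in the gas phase, barriers from the reactant at its lowest located minimum. This step's barrier is 28.2 kcal/mol at B3LYP-D3(BJ)/def2-SVP and 35.1 kcal/mol at ωB97M-V/def2-TZVP: it moves by +6.9 kcal/mol. Of its class 78 steps are computed alike: for them that move has a median of +6.8 kcal/mol, and eight of ten lie between +6.0 kcal/mol and +8.0 kcal/mol: this step lies inside that span. Add the class's median to a barrier at B3LYP-D3(BJ)/def2-SVP: in eight of ten or more of these steps the sum lay within 1.2 kcal/mol of the barrier at ωB97M-V/def2-TZVP; on a next step of the class allow for as much. On this step itself 28.2 kcal/mol with the median added gives 35.0 kcal/mol, 0.1 kcal/mol from the 35.1 kcal/mol at ωB97M-V/def2-TZVP: within that allowance.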